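The same two molecules enter all four paths: the diene `C/[CH:9]=[CH:8]/[CH:3]=[CH2:4]` and the nitroalkene `C/[CH:6]=[CH:1]/[N+](=O)[O-]`. In the diene, C4 is the unsubstituted methylene end and C9 is the end that bears a methyl group. In the nitroalkene, C1 carries the nitro group and C6 a methyl group. Each path closes a cyclohexene, and in each the reacting atoms form a ring of six atoms at the transition state.

The fork has two branches. One concerns which end meets which. On the two ortho paths C4-C6 forms and C9-C1 forms, so the nitro-bearing carbon ends up next to the methyl-bearing C9, as in `C[C@H:9]1[CH:8]=[CH:3][CH2:4][C@H:6](C)[C@H:1]1[N+](=O)[O-]` and `C[C@@H:9]1[CH:8]=[CH:3][CH2:4][C@H:6](C)[C@H:1]1[N+](=O)[O-]`. On the two meta paths C4-C1 forms and C9-C6 forms, so the two methyl-bearing carbons become neighbours, as in `C[C@@H:6]1[C@H:9](C)[CH:8]=[CH:3][CH2:4][C@H:1]1[N+](=O)[O-]` and `C[C@H:6]1[C@H:9](C)[CH:8]=[CH:3][CH2:4][C@@H:1]1[N+](=O)[O-]`. The other branch is the shape of the transition state, endo or exo, which gives each pairing two diastereomeric products. What the paths share is the rest of the reorganisation. C4-C3 drops to a single bond, and C8-C9 drops to a single bond. C3-C8 rises to a double bond. The carbon-carbon double bond of the nitroalkene drops to a single bond.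

Three questions are open. How far have the two new bonds come at each saddle point? Do they advance evenly? How high is each barrier from the common zero?

For the bonds, bond orders are Wiberg bond orders in the IAO basis, at B3LYP-D3(BJ)/def2-SVP. On the endo ortho path, C4-C6 has made 48% of its change in bond order at the transition state of the endo ortho path, while C9-C1 has made 22% of its change in bond order. The calculation assigns this saddle point a synchronicity of 0.64 at the transition state of the endo ortho path, and C4-C6 is further along than C9-C1 at the transition state of the endo ortho path. The exo meta path joins the ends the other way round: C4-C1 has made 31% of its change in bond order at the transition state of the exo meta path, and C9-C6 has made 40% of its change in bond order. Its saddle point has a synchronicity of 0.87 at the transition state of the exo meta path. The exo ortho path returns to the pairing of the methylene end with C6: C4-C6 has made 45% of its change in bond order at the transition state of the exo ortho path, and C9-C1 has made 24% of its change in bond order. Here the computed bond orders yield a synchronicity of 0.69 at the transition state of the exo ortho path, and C4-C6 is further along than C9-C1 at the transition state of the exo ortho path. On the endo meta path, C4-C1 has made 31% of its change in bond order at the transition state of the endo meta path, and C9-C6 has made 38% of its change in bond order; the saddle point shows a synchronicity of 0.90 at the transition state of the endo meta path. As to the position along the reaction coordinate, the transition state is early in all four paths.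

The energies come next, and the level is ωB97M-V/def2-TZVP//B3LYP-D3(BJ)/def2-SVP in the gas phase and the energies are given in electronic energy, unless something else is named; a barrier is counted from the separated molecules. The endo ortho path has a 16.8 kcal/mol barrier in electronic energy above the separated molecules at ωB97M-V/def2-TZVP//B3LYP-D3(BJ)/def2-SVP in the gas phase on the endo ortho path. The exo meta path shows a 17.3 kcal/mol barrier in electronic energy above the separated molecules at ωB97M-V/def2-TZVP//B3LYP-D3(BJ)/def2-SVP in the gas phase on the exo meta path. Set side by side, the barrier in electronic energy above the separated molecules at ωB97M-V/def2-TZVP//B3LYP-D3(BJ)/def2-SVP in the gas phase on the exo meta path, 17.3 kcal/mol, and that on the endo ortho path, 16.8 kcal/mol, are about the same. The exo ortho path comes to a 15.7 kcal/mol barrier in electronic energy above the separated molecules at ωB97M-V/def2-TZVP//B3LYP-D3(BJ)/def2-SVP in the gas phase on the exo ortho path. The endo meta path has an 18.3 kcal/mol barrier in electronic energy above the separated molecules at ωB97M-V/def2-TZVP//B3LYP-D3(BJ)/def2-SVP in the gas phase on the endo meta path. Over the four saddle points the calculation finds a range of 2.6 kcal/mol between the lowest and the highest value of the barrier in electronic energy above the separated molecules at ωB97M-V/def2-TZVP//B3LYP-D3(BJ)/def2-SVP in the gas phase in the series.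

What do the products add? All four are cyclohexenes with the same three substituents, differing in position and relative configuration. Computed for the four product sides, in rising order of the reaction energy in electronic energy between the separate, relaxed molecules of the two sides at ωB97M-V/def2-TZVP//B3LYP-D3(BJ)/def2-SVP in the gas phase: the exo ortho path, -48.3 kcal/mol; the endo meta path, -47.0 kcal/mol, and the endo ortho path, -46.4 kcal/mol, and the exo meta path, -46.4 kcal/mol, about the same.

Within one pairing of ends, the two shapes can be set against each other. For the meta pairing seen from the exo ortho path, going from the exo ortho path to the exo meta path raises the barrier in electronic energy above the separated molecules at ωB97M-V/def2-TZVP//B3LYP-D3(BJ)/def2-SVP in the gas phase by 1.6 kcal/mol, from 15.7 kcal/mol to 17.3 kcal/mol, and going from the exo ortho path to the endo meta path raises the barrier in electronic energy above the separated molecules at ωB97M-V/def2-TZVP//B3LYP-D3(BJ)/def2-SVP in the gas phase by 2.6 kcal/mol, from 15.7 kcal/mol to 18.3 kcal/mol.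

The verdict concerns the two ortho paths, which make the same two bonds and differ in name only as endo and exo. For this pair, going from the exo ortho path to the endo ortho path raises the barrier in electronic energy above the separated molecules at ωB97M-V/def2-TZVP//B3LYP-D3(BJ)/def2-SVP in the gas phase by 1.1 kcal/mol, from 15.7 kcal/mol to 16.8 kcal/mol. In the outcome, the exo ortho path is favoured over the endo ortho path, of the paths computed.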